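The question: for the step `Br[C:5](CCC/[CH:6]=[CH:3]/[CH:2]=[CH2:8])=[CH2:7]>>Br[C@:5]12CCC[C@H:6]1[CH:3]=[CH:2][CH2:8][CH2:7]2`, how high is the barrier, how long are the two forming bonds at the transition state, and where along the path does that saddle point lie?

A forecaster working blind could see the structures, the bonds that change, the level, the medium and what was asked; it could see no number of the calculation. The drawing offers this much. The reactant is an open chain. C6, C3, C2 and C8 make up a conjugated diene that ends in a methylene group at C8. C5 bears the bromine and is joined by a double bond to the methylene carbon C7. Three methylene groups link C5 to C6.

As drawn, from left to right, this step is an intramolecular Diels-Alder reaction.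

As drawn, C8-C7 forms and C6-C5 forms. C2-C3 rises to a double bond, while C8-C2, C3-C6 and C7-C5 each drop to a single bond. The product holds a five-membered ring fused to a six-membered ring, with the bromine on a carbon of the ring fusion. The transition state in question is cis.

The forecaster reasoned that the alkene carried only a bromine and no strong withdrawing group, so the electronic pairing with the diene would be weak and the barrier should suffer for it. The forecaster judged that the tether would remove an entropic and orientational cost. The two forming bonds were expected to differ in length. C6-C5 should be the longer bond at the transition state, since C5 would become quaternary and would carry the bromine. The bromine should also lend stabilisation to partial radical character at C5 and so stretch that bond. C8-C7 should be the shorter bond, since it would join two terminal methylene carbons. The forecaster thought that the tether would pull C6-C5 in and keep the difference between the bonds small. The forecaster concluded that the transition state would sit midway along the path.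

Turning to the calculation, the path runs in one stage. For the energies, what follows is electronic energy with zero-point energy at ωB97M-V/def2-TZVP on geometries from B3LYP-D3(BJ)/def2-SVP in the gas phase, with each barrier counted from the reactant at its lowest located minimum, wherever nothing else is named. Over the whole step the calculation arrives at a -35.6 kcal/mol reaction energy at ωB97M-V/def2-TZVP//B3LYP-D3(BJ)/def2-SVP in the gas phase, in electronic energy with zero-point energy, between the reactant and the product, each at its lowest located minimum. Next comes the question of the medium. At B3LYP-D3(BJ)/def2-SVP, in electronic energy, the SMD (solvation model based on density) continuum model of acetonitrile in place of the gas phase moves the barrier, counted from the reactant at its lowest located minimum, by 0.7 kcal/mol: the two values count as about the same. At B3LYP-D3(BJ)/def2-SVP, in electronic energy, the SMD (solvation model based on density) continuum model of toluene in place of the gas phase moves the barrier, counted from the reactant at its lowest located minimum, by 0.3 kcal/mol: the two values count as about the same.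

On the height of the barrier itself, level after level on the same structures (the saddle point and the minima on both sides, from B3LYP-D3(BJ)/def2-SVP), the barrier in electronic energy with zero-point energy above the reactant at its lowest located minimum in the gas phase reads 22.1 kcal/mol at B3LYP-D3(BJ)/def2-SVP, 25.1 kcal/mol at B3LYP-D3(BJ)/def2-TZVP, 27.0 kcal/mol at M06-2X/def2-TZVP, 19.7 kcal/mol at PBE0-D3(BJ)/def2-SVP and 27.4 kcal/mol at ωB97M-V/def2-TZVP. The blind forecast of 27.0 kcal/mol for the barrier in electronic energy with zero-point energy above the reactant at its lowest located minimum at ωB97M-V/def2-TZVP//B3LYP-D3(BJ)/def2-SVP in the gas phase was 0.4 kcal/mol too low, which counts as a hit.

Now to the geometry of the saddle point, which has C8-C7 at 2.13 Å at the transition state. The forecast of 2.18 Å for C8-C7 was 0.05 Å too long, which counts as a hit. The other new bond appears as C6-C5 at 2.39 Å. The forecast of 2.28 Å for C6-C5 was 0.11 Å too short, which counts as a hit. In the product these two bonds come to C8-C7 at 1.53 Å at the product end of the path and C6-C5 at 1.55 Å.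

For what remains, by bond order is meant the Wiberg bond order in the IAO basis, by charge the IAO charge, at B3LYP-D3(BJ)/def2-SVP. The saddle point carries a bond order of 0.44 for C8-C7 at the transition state and a bond order of 0.29 for C6-C5. Along the diene chain the same structure has a bond order of 1.46 for C8-C2, a bond order of 1.38 for C2-C3 and a bond order of 1.52 for C3-C6. For the alkene, the calculation has a bond order of 1.50 for C7-C5.

What remains is the position of the saddle point on the path. C8-C7 stands at 43% of its change in bond order, and C6-C5 stands at 29% of its change in bond order. The two forming bonds have made 36% of their change in bond order on average. The blind forecast that the transition state would be central does not hold: the saddle point is early.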